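A chlorine and a hydrogen sit on one end of the ketene, and a methyl group and a hydrogen sit on the carbonyl carbon of the aldehyde: `O=[C:9]=[CH:2]Cl.C[CH:3]=[O:7]>>C[C@H:3]1[C@H:2](Cl)[C:9](=O)[O:7]1`. The step drawn here, read from left to right, is a [2+2] cycloaddition of a ketene with a carbonyl compound to a beta-lactone.

In chloroketene, `O=[C:9]=[CH:2]Cl`, C9 is the central carbon of the cumulated unit: it carries one double bond to its oxygen and a second double bond to C2, and it bears no hydrogen and no other substituent. C2, its neighbour, bears the chlorine and one hydrogen. In acetaldehyde, `C[CH:3]=[O:7]`, C3 is the carbonyl carbon: it bears the methyl group and one hydrogen and is doubly bonded to O7, which carries no substituent. Two bonds form, each of them between the two molecules. C2-C3 joins the chlorine-bearing carbon of the ketene to the carbonyl carbon of the aldehyde. C9-O7 joins the central carbon of the ketene to the aldehyde oxygen. C2-C9 drops to a single bond, and C3-O7 drops to a single bond. The double bond from C9 to its own oxygen stands in the drawn product as it stands in the ketene. What is new in the product, `C[C@@H:3]1[O:7][C:9](=O)[C@H:2]1Cl`, is a four-membered ring of C2, C3, O7 and C9, with the chlorine on C2 and the methyl group on C3, both of these carbons drawn as stereocentres.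

Gas phase, electronic energies, barriers from the separated molecules; the geometries come from B3LYP-D3(BJ)/def2-SVP. This step's barrier reads 16.2 kcal/mol at B3LYP/def2-SVP and 12.2 kcal/mol at B3LYP-D3(BJ)/def2-SVP, a move by -4.0 kcal/mol. Its class, 357 steps computed alike, has a median of -5.8 kcal/mol for that change, with eight of ten from -7.6 kcal/mol to -4.4 kcal/mol: this step lies over the upper end of that span. For a next step of this class computed alike: add the class's median to the barrier at B3LYP/def2-SVP and allow for 1.8 kcal/mol: so near the sum came to the barrier at B3LYP-D3(BJ)/def2-SVP in eight of ten or more of these steps. For this step too the sum came within the allowance: 10.4 kcal/mol, 1.8 kcal/mol from its barrier at B3LYP-D3(BJ)/def2-SVP.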